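Look at what sits on the reacting atoms of this step: `C=[C:7]1[N-:1][N@H+:4]1[CH2:6]C>>C=[C:7]1[N:1]([CH2:6]C)[NH:4]1`. By its class are meant the steps of two public data sets, computed anew, that share its pattern of bonds formed, broken and changed in order between the same elements.

Start with the reactant, `C=[C:7]1[N-:1][N@H+:4]1[CH2:6]C`. N4 bears a hydrogen and an ethyl group, attached through its methylene carbon C6, and the drawing gives N4 a formal positive charge. Its neighbour N1 bears neither hydrogen nor ethyl group, and the drawing gives it a formal negative charge. Next to both stands C7, bonded to each of the two nitrogens and carrying a methylene group outside the ring through a double bond. What kind of molecule is this, then? It is a three-membered ring of one carbon and two nitrogens, with a formal charge of opposite sign on each nitrogen, so the molecule as a whole is neutral.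

Now the other side, `C=[C:7]1[N:1]([CH2:6]C)[NH:4]1`. Where does the ethyl group stand here? It stands on N1. So which bonds must change? You can read them off the labels: C6-N4 breaks and C6-N1 forms, so one bond breaks, one forms, and the ethyl group passes from one ring nitrogen to its neighbour. C6 is the carbon that changes partners, and the methyl end of the ethyl group stays attached to C6 on both sides. Does the ring open? As drawn, C7, N1 and N4 make up the same ring on both sides, and the methylene group on C7 keeps its double bond. What is new in the product is the ethyl group on N1, with N4 keeping its hydrogen, and both nitrogens now neutral as drawn.

Geometries from B3LYP-D3(BJ)/def2-SVP; on them electronic energies in the gas phase, barriers from the minimum at the reactant end of the path. At B3LYP/def2-SVP this step's barrier is 61.3 kcal/mol, at B3LYP-D3(BJ)/def2-SVP 61.6 kcal/mol: a move by +0.3 kcal/mol. The 59 steps of its class computed alike show +0.3 kcal/mol in the median for that change, eight of ten between -0.6 kcal/mol and +0.7 kcal/mol: this step lies inside that span. Between B3LYP/def2-SVP and B3LYP-D3(BJ)/def2-SVP the class's median move is small, +0.3 kcal/mol: on a next step of this class computed alike it is the allowance that counts: 0.9 kcal/mol around the barrier at B3LYP/def2-SVP with the median added, as in eight of ten or more of these steps. For this step the sum is 61.6 kcal/mol and the barrier at B3LYP-D3(BJ)/def2-SVP 61.6 kcal/mol: 0.0 kcal/mol apart, within the allowance; with nothing added the two barriers lie 0.3 kcal/mol apart; this step is itself among the 59 steps counted.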